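What has to happen to the bonds in `CC(C)(C)C1CC[C:6](=[O+:7][O-:2])[CH2:9]C1>>CC(C)(C)[C@@H]1CC[C:6]([O:7][OH:2])=[CH:9]C1`, and how high is the barrier of this step?

H9-O2 has to form and H9-C9 has to break, and both bonds belong to one hydrogen, H9. The step drawn here, read from left to right, is a 1,4-shift of a hydrogen from the syn alkyl group of a carbonyl oxide to its end oxygen.

Take the reactant atom by atom. It is a carbonyl oxide built on a six-membered carbon ring. The ring carbon C6 is joined by a double bond to O7, which carries a formal positive charge, and O7 is joined by a single bond to the end oxygen O2, which carries a formal negative charge. Next to C6 in the ring stands the methylene carbon C9, which bears H9 and a second hydrogen. Across the ring from C6, another ring carbon bears a tert-butyl group. H9 starts on C9 and ends on O2, and C6 and O7 lie between those two atoms.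

In the product the formal charges are gone: C6-O7 drops to a single bond, C9-C6 rises to a double bond in the ring, O2 bears the former H9, and C9 keeps one hydrogen.

The two barriers told here count from the reactant at its lowest located minimum; in this class one molecule passes through the saddle point; all at B3LYP-D3(BJ)/def2-SVP in the gas phase, the geometries and harmonic frequencies too. No vibration is ever at rest; what all of them keep at absolute zero is the zero-point energy, and its change enters the barrier. This step shows 15.0 kcal/mol as electronic barrier and 12.3 kcal/mol with zero-point energy, hence a correction of -2.7 kcal/mol. Four in five of 63 counted steps of the class show a correction from -3.1 kcal/mol to -2.4 kcal/mol, median -2.7 kcal/mol; this step's correction lies inside that range. Once 2.7 kcal/mol was taken off, the electronic barrier came within the margin, 0.4 kcal/mol, of the barrier with zero-point energy in at least four of five counted steps; estimate a further step likewise. Here: 15.0 kcal/mol less 2.7 kcal/mol leaves 12.3 kcal/mol, against 12.3 kcal/mol computed: 0.0 kcal/mol apart, inside the margin.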